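`C1CC1[N+:9](=[CH2:4])[O-:2].C[C:3]#[C:1]C1CCC1`

Five atoms make up the ring in which the bonds change: C4, N9, O2, C1 and C3. The reaction, with its reacting atoms labelled, is `C1CC1[N+:9](=[CH2:4])[O-:2].C[C:3]#[C:1]C1CCC1>>C[C:3]1=[C:1](C2CCC2)[O:2][N:9](C2CC2)[CH2:4]1`. As drawn, from left to right, this step is a 1,3-dipolar cycloaddition of a nitrone to an alkyne.

On the left stands `[CH2:4]=[N+:9]([O-:2])C1CC1`, whose nitrogen N9 carries the formal positive charge, a cyclopropyl group, a double bond to the methylene carbon C4 and the formally negative oxygen O2. Beside it stands `C[C:3]#[C:1]C1CCC1`, whose triple bond C3-C1 has a methyl group on C3 and a cyclobutyl group on C1. On the right stands `C[C:3]1=[C:1](C2CCC2)[O:2][N:9](C2CC2)[CH2:4]1`, with a five-membered ring. In that ring O2 is bonded to N9 and C1, and C4 is bonded to N9 and C3.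

Two bonds form. C4-C3 closes between the methylene carbon and the alkyne carbon that bears the methyl group, and O2-C1 closes between the oxygen and the alkyne carbon that bears the cyclobutyl group. C4-N9 drops to a single bond. C3-C1, drawn triple on the left, is drawn double on the right. No atom leaves and no hydrogen moves: every atom of the two molecules is found again in the one molecule on the right.

What the drawing leaves open is where the transition state falls on the path and how high it stands. For the path, here the level is B3LYP-D3(BJ)/def2-SVP in the gas phase, energies are told in electronic energy and a barrier is measured from the complex of the two partners, save where something else is named. Throughout, bond orders are Wiberg bond orders in the IAO basis. The path runs in one stage.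

The atoms to look at are C4 and C3, then O2 and C1. For these pairs, the point at 25% of the stretch of the path in which the bonds change has an electronic energy at B3LYP-D3(BJ)/def2-SVP in the gas phase of 14.6 kcal/mol above the complex of the two partners, with 2.35 Å for C4-C3 (bond order 0.18), 2.33 Å for O2-C1 (0.15).

Where does the transition state lie? The transition state is reached at 40% of the stretch of the path in which the bonds change. How far have the two forming bonds come at that point? The two forming bonds have made 33% of their change in bond order at the transition state, on average: by that measure (under 40% early, over 60% late) it is early; where it lies on the way, in per cent of the stretch, is another measure. How high does the transition state stand? The calculation gives a barrier of 17.3 kcal/mol at B3LYP-D3(BJ)/def2-SVP in the gas phase, in electronic energy, above the complex of the two partners. Right beside it stands a barrier of 20.7 kcal/mol at ωB97M-V/def2-TZVP//B3LYP-D3(BJ)/def2-SVP in the gas phase, in electronic energy, above the complex of the two partners.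

On the descent, C4, C3, O2 and C1 are again the atoms to read. The point at 77% of the stretch of the path in which the bonds change has an electronic energy at B3LYP-D3(BJ)/def2-SVP in the gas phase of 4.7 kcal/mol below the complex of the two partners, with 1.62 Å for C4-C3 (bond order 0.89), 1.81 Å for O2-C1 (0.71).

The point at 77% of that stretch is not the path's end: its energy stands 32.9 kcal/mol above the minimum at the product end of the path. The step carries a -37.6 kcal/mol reaction energy at B3LYP-D3(BJ)/def2-SVP in the gas phase, in electronic energy, between the minima at the two ends of the path.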